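`COC(=O)c1ccc(/[N:4]=[CH:2]/[CH:3]=[CH:6]\[CH3:1])cc1>>COC(=O)c1ccc([NH:4]/[CH:2]=[CH:3]\[CH:6]=[CH2:1])cc1`, the 4-(methoxycarbonyl)phenyl member, and `Cc1ccc(/[N:4]=[CH:2]/[CH:3]=[CH:6]\[CH3:1])cc1>>Cc1ccc([NH:4]/[CH:2]=[CH:3]\[CH:6]=[CH2:1])cc1`, the 4-methylphenyl member.

The two reactions shown share their class: either one, taken from left to right as drawn, is a [1,5] sigmatropic shift of hydrogen from a methyl group, cis to the imine carbon and facing the lone pair of nitrogen, to the nitrogen of a 1-azadiene, giving a dienamine.

Both reactions run along the same chain of five atoms, N4, C2, C3, C6 and C1, with an aryl ring bonded to N4 and H1 as one of the three hydrogens on C1. The left-hand side of each reaction has double bonds between N4 and C2 and between C3 and C6, with C1 as a methyl carbon on C6. The right-hand side of each is a dienamine, with nitrogen bearing a hydrogen and a methylene end at C1.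

The H1-N4 bond is new on the right-hand side, and the H1-C1 bond is gone from it. C2-N4 drops to a single bond, and so does C6-C3. C3-C2 rises to a double bond, and so does C1-C6.

The one group that is changed stands on the aryl ring: a methoxycarbonyl group in the 4-(methoxycarbonyl)phenyl member, and a methyl group in the 4-methylphenyl member. On the left-hand and right-hand sides alike, this group is bonded to the ring carbon para to the carbon that carries N4. It therefore stands further off from the atoms whose bonds change, with the ring between it and N4.

Lower means further towards the negative; at 1.0 kcal/mol or less apart, two reaction energies are too close to call; at neither level is a structure relaxed again: reactants and products stand as optimised at B3LYP-D3(BJ)/def2-SVP; only the level changes; the reaction energies stay electronic and in the gas phase; right-hand side less left-hand side, taken between the reactant and the product, each at its lowest located minimum: that is either member's reaction energy.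

Taken at M06-2X/def2-TZVP, the reaction energy is 0.3 kcal/mol in the 4-(methoxycarbonyl)phenyl member's case and -1.1 kcal/mol in the 4-methylphenyl member's: the 4-methylphenyl member is lower in reaction energy by 1.4 kcal/mol.

For the reaction energy at ωB97M-V/def2-TZVP the calculation returns 1.8 kcal/mol for the 4-(methoxycarbonyl)phenyl member and 0.6 kcal/mol for the 4-methylphenyl member, so that the 4-methylphenyl member lies 1.2 kcal/mol lower.

The 4-methylphenyl member's reaction energy less the 4-(methoxycarbonyl)phenyl member's equals the energy of an exchange on paper, in which the 4-methylphenyl member's reaction runs forwards and the 4-(methoxycarbonyl)phenyl member's backwards.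

Between M06-2X/def2-TZVP and ωB97M-V/def2-TZVP the shifts in reaction energy are +1.5 kcal/mol for the 4-(methoxycarbonyl)phenyl member, +1.7 kcal/mol for the 4-methylphenyl member; the difference was -1.4 kcal/mol and becomes -1.2 kcal/mol: a change of 0.2 kcal/mol.

For this class the count runs over 163 pairs, which draw on 135 reactions: 0.3 kcal/mol is the median size of a difference's change, 1.0 kcal/mol that of a reaction energy's shift; in eight pairs out of ten the change is 0.6 kcal/mol or less; a lower member is named at M06-2X/def2-TZVP in 125 pairs; at ωB97M-V/def2-TZVP that member stays lower in 117, gives way in none, and the call is too close in 8; the pairs counted for the class include this pair.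

If a further pair from the class is to be judged, the difference at ωB97M-V/def2-TZVP can be put equal to the one at M06-2X/def2-TZVP, a rule that is off by 0.6 kcal/mol or less eight times out of ten; the ranking is kept in 117 of 125 ranked pairs; a difference changes by 0.3 kcal/mol in the median, a reaction energy on its own shifts by 1.0 kcal/mol: at least twice as much; the counts compare one setting with the other and give no verdict on either level.

In this pair the difference changes by 0.2 kcal/mol, within the rule's 0.6 kcal/mol; at M06-2X/def2-TZVP as at ωB97M-V/def2-TZVP, the lower reaction energy belongs to the 4-methylphenyl member.

How often such an estimate holds was counted on some computed cases of the class; for further cases it may hold less often.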